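In `N#CC[N:2]=[N+:1]=[N-:4].O=[N+]([O-])[CH:7]=[CH2:8]>>N#CC[N:2]1[N:1]=[N:4][C@H:7]([N+](=O)[O-])[CH2:8]1`, the bonds to be made are N2-C8 and N4-C7. The step drawn here, read from left to right, is a 1,3-dipolar cycloaddition of an azide to an alkene. The azide is cyanomethyl azide, `N#CC[N:2]=[N+:1]=[N-:4]`: a chain of three nitrogens, N2, N1 and N4, in which N2 carries the cyanomethyl group, N1 the formal positive charge and N4 the formal negative charge. The alkene is nitroethene, `[CH2:8]=[CH:7][N+](=O)[O-]`, whose C7 carries the nitro group and one hydrogen and whose C8 is a methylene end. The product, `N#CC[N:2]1[CH2:8][C@@H:7]([N+](=O)[O-])[N:4]=[N:1]1`, has a five-membered ring made up of N2, N1, N4, C7 and C8. N2-C8 joins the nitrogen bearing the cyanomethyl group to the methylene end, and N4-C7 joins the terminal nitrogen of the azide to the carbon bearing the nitro group. N2-N1 drops to a single bond, and C8-C7 drops to a single bond. No pair of bonded atoms comes apart. N1 and N4 carry no formal charge in the product. C7 is a stereocentre of the product, drawn as one configuration. The energies are electronic, in the gas phase; each reaction energy is taken between the separate, relaxed molecules of the two sides; the geometries come from B3LYP-D3(BJ)/def2-SVP and stay the same at both levels. From M06-2X/def2-TZVP to ωB97M-V/def2-TZVP this step's reaction energy goes from -27.5 kcal/mol to -30.6 kcal/mol; the shift is -3.1 kcal/mol. Within the class, over 636 counted steps, the median shift is -3.4 kcal/mol and eight of ten fall between -4.0 kcal/mol and -2.8 kcal/mol; among those counted, this step lies inside that span. For a further step in this class, the class's rule gives its reaction energy at ωB97M-V/def2-TZVP as the one at M06-2X/def2-TZVP less 3.4 kcal/mol, usually to within 0.6 kcal/mol, as far as that span reaches from the median; the margin tells how well the one level can stand in for the other in this class, not how accurate either is. Applied to this step, the rule turns -27.5 kcal/mol into -30.9 kcal/mol (less 3.4 kcal/mol); at ωB97M-V/def2-TZVP the calculation gives -30.6 kcal/mol; 0.3 kcal/mol apart, inside the margin.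

How often such an estimate holds was counted on some computed cases of the class; for further cases it may hold less often.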